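Which bonds have to be made, and which broken, in `C[c:2]1[n:8][n:7][cH:9][n:6][n:1]1.O=[N+]([O-])/[CH:10]=[CH:3]/C1CC1>>C[C@:2]12[N:8]=[N:7][C@H:9]([N:6]=[N:1]1)[C@H:10]([N+](=O)[O-])[C@H:3]2C1CC1`? C2-C3 forms and C9-C10 forms, and these are the two new bonds. C3-C10 drops to a single bond. N1-N6 rises to a double bond, and N8-N7 rises to a double bond. C2-N1, C2-N8, N6-C9 and N7-C9 each drop to a single bond. As drawn, every atom keeps its old neighbours. The methyl group stands on C2, the nitro group on C10 and the cyclopropyl group on C3.

As drawn, from left to right, this step is a Diels-Alder reaction of an azine with an alkene.

What, then, is meant by the barrier of this step? Before any value deserves trust, three things have to be known: counted from where, by which method, and in which surroundings? What follows is electronic energy at ωB97M-V/def2-TZVP on geometries from B3LYP-D3(BJ)/def2-SVP in the gas phase wherever nothing else is named, with each barrier counted from the separated molecules. The step faces a 19.0 kcal/mol barrier in electronic energy above the separated molecules at ωB97M-V/def2-TZVP//B3LYP-D3(BJ)/def2-SVP in the gas phase.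

Do the two partners have to start apart, though, or is there a complex at the reactant end of the path? The calculation has such a complex, and the same saddle point then carries a 24.2 kcal/mol barrier in electronic energy above the complex of the two partners at ωB97M-V/def2-TZVP//B3LYP-D3(BJ)/def2-SVP in the gas phase. How far apart do the two starting points lie? Counted from the complex of the two partners the barrier in electronic energy at B3LYP-D3(BJ)/def2-SVP in the gas phase is 7.3 kcal/mol higher than counted from the separated molecules. Keep basis-set superposition in mind: with a double-zeta basis, partners that sit close use each other's basis functions, so the complex and the saddle point both come out a few kcal/mol too low relative to the separated molecules.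

Next, what becomes of the number when the structures stay put and only the method for the energy changes? Across the methods on hand, the barrier in electronic energy above the separated molecules in the gas phase, always with the saddle point and the minima on both sides as optimised at B3LYP-D3(BJ)/def2-SVP, comes to 15.0 kcal/mol at B3LYP-D3(BJ)/def2-SVP, 11.4 kcal/mol at PBE0-D3(BJ)/def2-SVP, 17.5 kcal/mol at ωB97X-D/def2-SVP, 21.9 kcal/mol at ωB97X-D/def2-TZVP and 19.0 kcal/mol at ωB97M-V/def2-TZVP. Taken one at a time, in electronic energy in the gas phase, the change from B3LYP-D3(BJ)/def2-SVP to PBE0-D3(BJ)/def2-SVP//B3LYP-D3(BJ)/def2-SVP lowers the barrier, counted from the separated molecules, by 3.6 kcal/mol. Likewise, in electronic energy in the gas phase, the change from B3LYP-D3(BJ)/def2-SVP to ωB97X-D/def2-SVP//B3LYP-D3(BJ)/def2-SVP raises the barrier, counted from the separated molecules, by 2.5 kcal/mol. The third comparison runs the same way: in electronic energy in the gas phase, the change from B3LYP-D3(BJ)/def2-SVP to ωB97X-D/def2-TZVP//B3LYP-D3(BJ)/def2-SVP raises the barrier, counted from the separated molecules, by 6.9 kcal/mol.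

The surroundings remain to be asked about: does a continuum around the molecules move the number? Going from the gas phase to a conductor-like polarizable continuum model of acetonitrile at B3LYP-D3(BJ)/def2-SVP, in electronic energy, raises the barrier, counted from the separated molecules, by 1.2 kcal/mol. With the other model, going from the gas phase to the SMD (solvation model based on density) continuum model of acetonitrile at B3LYP-D3(BJ)/def2-SVP, in electronic energy, raises the barrier, counted from the separated molecules, by 3.0 kcal/mol. A second solvent enters next: going from the gas phase to a conductor-like polarizable continuum model of toluene at B3LYP-D3(BJ)/def2-SVP, in electronic energy, moves the barrier, counted from the separated molecules, by 0.8 kcal/mol, which counts as about the same. Its other model completes the question: going from the gas phase to the SMD (solvation model based on density) continuum model of toluene at B3LYP-D3(BJ)/def2-SVP, in electronic energy, raises the barrier, counted from the separated molecules, by 4.2 kcal/mol.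

Where does the step lead once the new bonds stand? The path ends with a -10.0 kcal/mol reaction energy in electronic energy between the minima at the two ends of the path at B3LYP-D3(BJ)/def2-SVP in the gas phase. The step also carries a -15.9 kcal/mol reaction energy in electronic energy between the minima at the two ends of the path at ωB97M-V/def2-TZVP//B3LYP-D3(BJ)/def2-SVP in the gas phase.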